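In `C/[C-:8]=[N+:9](\C)[C:2]#N>>C/[C:8]([C:2]#N)=[N:9]\C` one bond has to be made, C8-C2, and one has to be broken, N9-C2. The steps classed with this one are steps that start from one molecule, taken from a public data set and computed anew; they share one pattern of bonds with it: a carbon-carbon bond forms and a carbon-nitrogen bond breaks. In the steps of one class the same bonds change and the same ones share an atom; the members have at most 10 non-hydrogen atoms. The reactant is an open chain of six non-hydrogen atoms, and it carries two formal charges of opposite sign on neighbouring atoms. C8 bears the negative charge; it has a methyl group and a double bond to N9, and the drawing puts no hydrogen on it. N9 bears the positive charge; beyond the double bond to C8 it has a methyl group and a cyano group. C2 is the carbon of that cyano group, triply bonded to a nitrogen that carries no label in the drawing, and its single bond to N9 is the one that breaks. At the saddle point the reacting atoms C8, N9 and C2 form a ring of three atoms. The product is a neutral molecule with no formal charge on any atom. What is new in it is the C8-C2 bond: C8 now bears the cyano group beside its methyl group and its double bond to N9, and N9 bears a methyl group as its one substituent beside that double bond. In this class one molecule passes through the saddle point; level, geometries and harmonic frequencies: B3LYP-D3(BJ)/def2-SVP; an ideal gas, 298.15 K, 1 atm; barriers count from the minimum at the reactant end of the path. Three terms lead from the electronic barrier to the free energy of activation: zero-point energy, thermal enthalpy, and minus the temperature times the entropy, each as a change. This step's barrier goes from 31.1 kcal/mol in electronic energy to 29.7 kcal/mol in free energy: by -1.4 kcal/mol. The class is counted over 135 steps: their median correction is -1.6 kcal/mol, and four in five of them fall between -3.1 kcal/mol and -0.2 kcal/mol; the step told here lies inside that range. Taking 1.6 kcal/mol off the electronic barrier of each of these steps gave the one in free energy to within 1.5 kcal/mol in at least four cases in five: the margin to keep. On this step the rule predicts 29.5 kcal/mol, the calculation finds 29.7 kcal/mol, 0.2 kcal/mol away, inside the margin.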